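`CC[C:3](C)=[N+:2]=[N-:8].C[Se][CH:4]=[CH2:7]`

Look at the ring in which the bonds change: at the saddle point the reacting atoms C3, N2, N8, C4 and C7 form a ring of five atoms. Where do these atoms come from? Three of them, C3, N2 and N8, belong to `CC[C:3](C)=[N+:2]=[N-:8]`, where C3 also carries an ethyl group and a methyl group. The other two, C4 and C7, are the alkene carbons of `C[Se][CH:4]=[CH2:7]`, and C4 bears the methylseleno group.

What has to happen? C3-C7 forms and N8-C4 forms. C3-N2 drops to a single bond, and so does C7-C4. The outcome is `CC[C@:3]1(C)[N:2]=[N:8][C@H:4]([Se]C)[CH2:7]1`, a ring in which N2 and N8 stay joined by a double bond.

Now you have two questions. How high is the barrier of this step? And how much does the answer depend on the level at which you ask it? You need a convention before any energy is named: the level is B3LYP-D3(BJ)/def2-SVP in the gas phase and the energies are given in electronic energy, unless something else is named; a barrier is counted from the separated molecules. The saddle point and the minima on both sides were optimised at that level; every other level is a single point on those geometries.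

Take the geometry's own level as your reference. There the calculation finds a barrier in electronic energy above the separated molecules at B3LYP-D3(BJ)/def2-SVP in the gas phase that comes to 7.1 kcal/mol. For the energy of the whole step you get a reaction energy in electronic energy between the separate, relaxed molecules of the two sides at B3LYP-D3(BJ)/def2-SVP in the gas phase that comes to -36.9 kcal/mol.

What comes out with the dispersion term left off and the basis set kept? On the same geometries you obtain a barrier in electronic energy above the separated molecules at B3LYP/def2-SVP//B3LYP-D3(BJ)/def2-SVP in the gas phase that comes to 16.3 kcal/mol. Against your reference, going from B3LYP-D3(BJ)/def2-SVP to B3LYP/def2-SVP//B3LYP-D3(BJ)/def2-SVP, in electronic energy in the gas phase, raises the barrier, counted from the separated molecules, by 9.2 kcal/mol.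

Next, the other double-zeta basis set, again with the dispersion term left off. Here the class can note a barrier in electronic energy above the separated molecules at B3LYP/6-31G(d)//B3LYP-D3(BJ)/def2-SVP in the gas phase that comes to 14.8 kcal/mol. Set beside the reference, going from B3LYP-D3(BJ)/def2-SVP to B3LYP/6-31G(d)//B3LYP-D3(BJ)/def2-SVP, in electronic energy in the gas phase, raises the barrier, counted from the separated molecules, by 7.7 kcal/mol.

Put the dispersion term back and take the triple-zeta basis set. What do you read now? The result is a barrier in electronic energy above the separated molecules at B3LYP-D3(BJ)/def2-TZVP//B3LYP-D3(BJ)/def2-SVP in the gas phase that comes to 9.8 kcal/mol. As a shift, going from B3LYP-D3(BJ)/def2-SVP to B3LYP-D3(BJ)/def2-TZVP//B3LYP-D3(BJ)/def2-SVP, in electronic energy in the gas phase, raises the barrier, counted from the separated molecules, by 2.6 kcal/mol.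

Two levels remain, each with another functional. For one of them, going from B3LYP-D3(BJ)/def2-SVP to PBE0-D3(BJ)/def2-SVP//B3LYP-D3(BJ)/def2-SVP, in electronic energy in the gas phase, moves the barrier, counted from the separated molecules, by 0.5 kcal/mol, which counts as about the same. For the other, going from B3LYP-D3(BJ)/def2-SVP to ωB97M-V/def2-TZVP//B3LYP-D3(BJ)/def2-SVP, in electronic energy in the gas phase, raises the barrier, counted from the separated molecules, by 3.4 kcal/mol.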